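`CCC/[C:4](C)=[S+:2]/[O-:3].c1coc([C:8]#[CH:1])n1`

Bonds to make: C4-C1 and O3-C8, two new bonds, each joining one molecule to the other. C4-S2 drops to a single bond. C1-C8 is a triple bond in the starting material and a double bond in the product. Nothing breaks as drawn, so the two molecules become one.

The sulfur compound is `CCC/C(C)=[S+]/[O-]`, labelled `CCC/[C:4](C)=[S+:2]/[O-:3]`. Its carbon C4 carries a methyl group and a propyl group and is doubly bonded to S2. S2 holds the formal positive charge and carries O3, which holds the formal negative charge. As drawn, the propyl group stands trans to O3 across the C4-S2 double bond, and the methyl group stands cis to it.

The other molecule is `C#Cc1ncco1`, labelled `c1coc([C:8]#[CH:1])n1`. It has a five-membered oxazole ring, with the ring oxygen and the ring nitrogen on either side of the ring carbon that holds the ethynyl group. C8 is the triple-bond carbon attached to that ring carbon. C1 is the terminal carbon and carries one hydrogen. So the substituted end of the triple bond takes the oxygen, and the terminal end takes the carbon of the sulfur compound.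

The product is `CCC[C@]1(C)C=C(c2ncco2)OS1`, labelled `CCC[C@@:4]1(C)[S:2][O:3][C:8](c2ncco2)=[CH:1]1`. Its new five-membered ring runs C4, C1, C8, O3, S2 and back to C4, and it carries no formal charges. C4 is now a saturated ring carbon with four different substituents: the methyl group, the propyl group, S2 and C1. It is drawn as one configuration. C1 keeps its hydrogen and is doubly bonded to C8. C8 holds O3 and the oxazole ring, still attached through the same ring carbon.

This reaction's class has a card, which rests on 43 reactions of our own computing; each is, as drawn, a 1,3-dipolar cycloaddition of a sulfine (a thiocarbonyl oxide) to an alkyne, and has a path that joins its two ends; all of them are computed here along the path that bonds the substituted carbon of the alkyne to the oxygen end of the dipole, and vary in the group trans to the oxygen on the thiocarbonyl S-oxide's methyl-bearing carbon and in the group on the triple bond. A barrier counts from the separated molecules; all energies are electronic, at ωB97M-V/def2-TZVP//B3LYP-D3(BJ)/def2-SVP in the gas phase. The card's barriers have a median of 21.2 kcal/mol; eight of ten lie between 18.5 kcal/mol and 23.8 kcal/mol. Tried on its own members, each left out in turn, the median of the others misses the calculated barrier by 1.7 kcal/mol on the mean; 60% of these estimates lie within two kcal/mol. The card's estimate for this reaction, made without it, comes to 21.0 kcal/mol. Computed for this reaction itself, the barrier is 24.0 kcal/mol. Among the card's barriers this one lies over the upper end of the span that holds eight of ten. The estimate came out 3.0 kcal/mol too low, a miss larger than the card's mean error of 1.7 kcal/mol. At the saddle point, C4-C1 measures 2.06 Å to 2.26 Å in eight of ten of the card's reactions, 2.13 Å by the card's estimate and 2.05 Å in the calculation; O3-C8 measures 2.08 Å to 2.44 Å in eight of ten of the card's reactions, 2.28 Å by the card's estimate and 2.50 Å in the calculation. As judged by how far its bonds have changed, the saddle point is early.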